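What could the forecaster see, and what not? It had the structures and the list of bonds that change, and it had no number at all. The step it faced is `CC[C:4]#[C:2]CC.Cl[B:1](Cl)[Cl:6]>>CC/[C:4](=[C:2](\CC)[Cl:6])[B:1](Cl)Cl`. As drawn, from left to right, this step is a haloboration of an alkyne, boron and the halogen adding to one side over four centres. Partner A is `CC[C:4]#[C:2]CC`, which bears C2 and C4, and partner B is `Cl[B:1](Cl)[Cl:6]`, which bears B1 and Cl6. Read off the drawing, a new bond joins C4 to B1, another joins C2 to Cl6, and B1-Cl6 breaks. The triple bond between C2 and C4 is drawn as a double bond on the product side, and each of those two carbons keeps its ethyl group.

From this much the forecaster reasoned that partner B was a strong acceptor of electron pairs with an empty orbital. The forecaster thought that the ethyl groups would help the chlorine leave boron and arrive at C2. The forecaster judged that a four-centre arrangement with chlorine bridging boron and carbon would have to be paid for in the climb from the separated molecules. At the transition state B1-Cl6 should be stretched beyond its normal length yet unbroken, and C2-Cl6 should still be long and only partly formed. The chlorine would sit nearer boron than carbon. The forecaster concluded that the transition state would be central.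

Each of these claims needs its own number, and a height means nothing until its zero is fixed. Barriers are counted from the separated molecules; unless something else is named they are given in electronic energy, in the gas phase, at B3LYP-D3(BJ)/def2-SVP. Is there one saddle point to ask about, or several? The path runs in one stage, and the saddle point has a single imaginary frequency of 184i cm-1. What does each partner pay to reach that shape, and what comes back from their contact? The 23.2 kcal/mol of electronic energy to distort partner A, the 32.5 kcal/mol of electronic energy to distort partner B and the electronic interaction energy of -51.0 kcal/mol between them add up to the barrier of 4.7 kcal/mol in electronic energy above the separated molecules at B3LYP-D3(BJ)/def2-SVP in the gas phase. The blind forecast of 18.0 kcal/mol for the barrier in electronic energy above the separated molecules at B3LYP-D3(BJ)/def2-SVP in the gas phase was 13.3 kcal/mol too high. And how does the step end? The step as a whole carries a -17.3 kcal/mol reaction energy in electronic energy between the separate, relaxed molecules of the two sides at B3LYP-D3(BJ)/def2-SVP in the gas phase.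

Now the geometry, one bond at a time. The bond that breaks starts as B1-Cl6 at 1.75 Å at the reactant end of the path, and the saddle point has B1-Cl6 at 1.96 Å at the transition state. The forecast of 2.15 Å for B1-Cl6 was 0.19 Å too long. The new bond to chlorine ends as C2-Cl6 at 1.80 Å at the product end of the path, and the optimised structure has C2-Cl6 at 2.43 Å at the transition state. The forecast of 2.45 Å for C2-Cl6 was 0.02 Å too long, which counts as a hit. What of the bond from carbon to boron? The saddle point has C4-B1 at 1.65 Å, and the path ends with C4-B1 at 1.56 Å at the product end of the path.

Lengths alone cannot say how far each change has gone; that takes a second measure. By bond order is meant the Wiberg bond order in the IAO basis, by charge the IAO charge. Does charge move along with the chlorine? At C2 the calculation sets -0.07 e on C2 at the reactant end of the path beside 0.19 e on C2 at the transition state. For the chlorine itself the pair is -0.04 e on Cl6 at the reactant end of the path and -0.17 e on Cl6 at the transition state. Then the bonds themselves. C4-B1 has covered 78% of the way to its product bond order. B1-Cl6 has covered 39% of the way to its product bond order, and C2-Cl6 has covered 29% of the way to its product bond order. The three forming and breaking bonds have made 48% of their change in bond order on average. The blind forecast that the transition state would be central holds: this is a central transition state.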